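`C[C:4]#[C:9]C.CCO[BH:5]OCC>>CCO[B:5](OCC)/[C:4](C)=[CH:9]/C`

`C[C:4]#[C:9]C.c1coc(O[BH:5]Oc2ccco2)c1>>C/[C:4](=[CH:9]\C)[B:5](Oc1ccco1)Oc1ccco1`

The two reactions drawn here belong to one class: read from left to right, each is a hydroboration of an alkyne by a free monomeric borane, boron and hydrogen adding to one side over four centres.

The alkyne is the same in the ethyl member and the 2-furyl member: a chain of four carbons, with C4 and C9 joined by the triple bond and one methyl group on each of them. In each borane, B5 carries one hydrogen, H5, and two oxygens. The bond changes are also common to both members. C4-B5 forms, C9-H5 forms, and B5-H5 breaks, with the hydrogen passing from boron to C9. C4-C9 is drawn as a triple bond in the alkyne and as a double bond in the product.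

The group that changes sits on the two oxygens of the borane. In the ethyl member each oxygen carries an ethyl group. In the 2-furyl member each oxygen carries a 2-furyl ring: five ring atoms, one of them an oxygen, bound to the borane oxygen through the ring carbon next to that ring oxygen. Neither group stands on a reacting atom. Each is bonded to an oxygen that is itself bonded to B5: one atom lies between the group and boron.

Each product is an alkene. C4 bears a methyl group and B5, and C9 bears a methyl group and the former H5, with B5 and H5 on one side of the double bond and the two methyl groups on the other. B5 still holds its two oxygens, with ethyl groups in the product of the ethyl member and 2-furyl rings in the product of the 2-furyl member.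

Every barrier below is an electronic energy in the gas phase; both members' barriers are counted from the separated molecules; the energies at both levels rest on the geometries optimised at B3LYP-D3(BJ)/def2-SVP; two barriers that lie 1.0 kcal/mol or less apart count as too close to call.

At M06-2X/def2-TZVP the barrier is 34.6 kcal/mol for the ethyl member and 21.4 kcal/mol for the 2-furyl member: the two lie 13.2 kcal/mol apart, and the 2-furyl member has the lower barrier.

At ωB97M-V/def2-TZVP one finds a barrier of 33.3 kcal/mol for the ethyl member and of 19.1 kcal/mol for the 2-furyl member: the 2-furyl member has the lower one, by 14.2 kcal/mol.

Between M06-2X/def2-TZVP and ωB97M-V/def2-TZVP the two barriers move by -1.3 kcal/mol (the ethyl member) and -2.3 kcal/mol (the 2-furyl member): the gap (the 2-furyl member's barrier less the ethyl member's) goes from -13.2 kcal/mol to -14.2 kcal/mol and so moves by 1.0 kcal/mol.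

With 44 pairs of 38 reactions of this class counted, by size, the median move is 0.3 kcal/mol for a barrier and 0.2 kcal/mol for a gap, and eight gaps of ten move by 0.4 kcal/mol or less; 26 of the pairs have a gap that is called at M06-2X/def2-TZVP: at ωB97M-V/def2-TZVP the order is kept in 23 of these, turned round in none and too close to call in 3; this pair is among those counted.

Turning to a further pair of the class, the estimate of the gap at ωB97M-V/def2-TZVP is the gap at M06-2X/def2-TZVP, to within 0.4 kcal/mol in eight cases of ten; a barrier by itself moves by 0.3 kcal/mol in the median, more than a gap (0.2 kcal/mol) but less than twice as far; these numbers leave aside how near either level comes to the truth.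

Worked on this pair: a move of 1.0 kcal/mol, beyond the 0.4 kcal/mol that eight of ten keep; and the order stands: the lower barrier is the 2-furyl member's at M06-2X/def2-TZVP and at ωB97M-V/def2-TZVP.

How often such an estimate holds was counted on some computed cases of the class; for further cases it may hold less often.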